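In `COc1ccccc1[C:3]#[C:8][CH2:1][O:6][S@:9](C)=O>>COc1ccccc1[C:3](=[C:8]=[CH2:1])[S@@:9](C)(=O)=[O:6]` the bond C3-S9 has to be made and the bond C1-O6 has to be broken. The step drawn here, read from left to right, is a [2,3] rearrangement of a propargyl sulfinate to an allenyl sulfone. The reactant is an open chain at the reacting atoms, running S9, O6, C1, C8, C3. S9 bears a methyl group and a doubly bonded oxygen atom, and its third bond goes to O6; the drawing gives S9 a defined configuration. O6 is singly bonded to S9 on one side and to the methylene carbon C1 on the other. C1 carries two hydrogen atoms and is singly bonded to C8. C8 and C3 are the two carbons of the triple bond, and this alkyne has no hydrogen on either end. C3 bears a benzene ring, and the ring carbon next to the point of attachment carries a methoxy group. S9 and C3 stand at the two ends of the chain, with three atoms between them, and C3-S9 joins those ends. At the saddle point the reacting atoms C3, C8, C1, O6 and S9 form a ring of five atoms. The triple bond C3-C8 becomes a double bond, C8-C1 rises to a double bond, and O6-S9 rises to a double bond. In the product `[CH2:1]=[C:8]=[C:3](c1ccccc1OC)[S:9](C)(=O)=[O:6]`, C3 bears the aryl ring and the new sulfur substituent, C1 is the terminal methylene end of the allene, and S9, a sulfone sulfur, bears the methyl group, C3 and two doubly bonded oxygen atoms, one of them O6. In this class one molecule passes through the saddle point; level, geometries and harmonic frequencies: B3LYP-D3(BJ)/def2-SVP; an ideal gas, 298.15 K, 1 atm; barriers count from the reactant at its lowest located minimum. Three terms lead from the electronic barrier to the free energy of activation: zero-point energy, thermal enthalpy, and minus the temperature times the entropy, each as a change. A correction of +0.5 kcal/mol leads from this step's barrier of 34.5 kcal/mol in electronic energy to 35.0 kcal/mol in free energy. +1.6 kcal/mol is the median correction over 30 of the class's steps, and 0.0 kcal/mol to +2.3 kcal/mol holds four in five of them; the step told here lies inside that range. For a further step of the class: its electronic barrier plus 1.6 kcal/mol, margin 1.6 kcal/mol: enough in at least four of five counted steps. Applied here the rule yields 36.1 kcal/mol, the calculation 35.0 kcal/mol; that leaves 1.1 kcal/mol, which is inside the margin.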